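`C=C/[CH:9]=[CH:6]\[CH:2]=[CH:4]/[CH2:7]c1ccc(F)cc1>>C=C[CH2:9]/[CH:6]=[CH:2]\[CH:4]=[CH:7]\c1ccc(F)cc1`

`C=C/[CH:9]=[CH:6]\[CH:2]=[CH:4]/[CH2:7]c1ccc(C)cc1>>C=C[CH2:9]/[CH:6]=[CH:2]\[CH:4]=[CH:7]\c1ccc(C)cc1`

Read from left to right, both reactions drawn here are of one class: each is a [1,5]-sigmatropic hydrogen shift.

What stays the same in both reactions is an open chain of seven carbons, which begins at a vinyl end and carries double bonds at C6-C9 and C4-C2. It ends at C7, a saturated carbon that holds H7, a second hydrogen and an aryl ring. Each reactant is thus a conjugated triene with an arylmethyl group at one end. In the 4-fluorophenyl member and the 4-methylphenyl member alike, H7-C9 forms and H7-C7 breaks. Along the chain, C7-C4 rises to a double bond and C2-C6 rises to a double bond; C4-C2 drops to a single bond and C6-C9 drops to a single bond. The one group changed from member to member is the aryl ring on C7, an atom that loses a bond to H7. It bears a fluorine in the 4-fluorophenyl member and a methyl group in the 4-methylphenyl member, on the ring carbon opposite the one bonded to C7, further off from the reacting atoms. Each product is an open-chain triene: C9 is now a saturated carbon between the vinyl end and a diene that runs from C6 to C7, with the aryl ring on C7.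

The geometries come from B3LYP-D3(BJ)/def2-SVP for both kinds of energy, the harmonic frequencies from the same level; every barrier below is computed at B3LYP-D3(BJ)/def2-SVP in the gas phase; two barriers that lie 1.0 kcal/mol or less apart count as too close to call; the two barriers have one kind of zero: the reactant at its lowest located minimum; for the free energies every molecule counts as an ideal gas at 1 atm and 298.15 K.

In electronic energy, the 4-fluorophenyl member has a barrier of 35.9 kcal/mol and the 4-methylphenyl member one of 35.9 kcal/mol: the two are the same to the tenth, too close to call.

In free energy one finds a barrier of 34.6 kcal/mol for the 4-fluorophenyl member and of 33.0 kcal/mol for the 4-methylphenyl member: the 4-methylphenyl member has the lower one, by 1.6 kcal/mol.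

The 4-fluorophenyl member's barrier moves by -1.3 kcal/mol from electronic energy to free energy, the 4-methylphenyl member's by -2.9 kcal/mol: the gap (the 4-methylphenyl member's barrier less the 4-fluorophenyl member's) goes from 0.0 kcal/mol to -1.6 kcal/mol and so moves by 1.6 kcal/mol.

For the 146 pairs counted in this class, which 105 reactions make up, barriers move by 1.7 kcal/mol in the median, gaps by 0.3 kcal/mol, each taken without its sign; in eight of ten pairs the gap moves by 0.8 kcal/mol at most; 58 of the pairs have a gap that is called in electronic energy: in free energy the order is kept in 53 of these, turned round in none and too close to call in 5; this pair is among those counted.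

Turning to a further pair of the class, the estimate of the gap in free energy is the gap in electronic energy, to within 0.8 kcal/mol in eight cases of ten; the barriers themselves move at least twice as far: 1.7 kcal/mol in the median against 0.3 kcal/mol; the 0.8 kcal/mol comes from the spread of the gaps' moves and holds nothing of the error of the harmonic treatment.

Worked on this pair: a move of 1.6 kcal/mol, beyond the 0.8 kcal/mol that eight of ten keep; the order of the two is too close to call in electronic energy and called in free energy, with the 4-methylphenyl member the lower.

How often such an estimate holds was counted on some computed cases of the class; for further cases it may hold less often.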